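In `C/[CH:7]=[NH+:3]\[CH-:6]N.C[CH2:1]C>>C[CH2:7][NH:3][CH:6](N)[CH:1](C)C` the bonds to be made are C6-C1 and C7-H1, and the bond to be broken is C1-H1. The steps of one class all share one pattern of changing bonds between the same elements; in this step a carbon-carbon bond forms, a carbon-hydrogen bond forms, a carbon-hydrogen bond breaks and a carbon-nitrogen double bond becomes a single bond; the members are steps that start from two molecules, taken from a public data set and computed anew. Membership goes by the changing bonds and by which of them share an atom, not by what else the molecules bear; the largest member has 10 non-hydrogen atoms. One partner is an open chain of three heavy atoms, C7, N3 and C6, with a positive formal charge on N3 and a negative formal charge on C6, which leaves the molecule with no net charge. C7 is doubly bonded to N3 and bears a methyl group and one hydrogen. N3 bears one hydrogen and is singly bonded to C6. C6 bears one hydrogen and an amino group. The other partner is propane, whose central carbon C1 bears two methyl groups, the hydrogen H1 and one further hydrogen. C7-N3 drops to a single bond. At the saddle point the reacting atoms C1, H1, C7, N3 and C6 form a ring of five atoms. The product is neutral: N3 carries no formal charge and bears an ethyl group, whose carbon C7 has gained H1, and C6 now bears C1, the centre of an isopropyl group, next to its amino group, its hydrogen and N3. Geometries from B3LYP-D3(BJ)/def2-SVP; on them electronic energies in the gas phase, barriers from the separated molecules. The barrier of this step: 35.1 kcal/mol at B3LYP/def2-SVP; 28.0 kcal/mol at B3LYP-D3(BJ)/def2-SVP; the move, -7.1 kcal/mol. Its class, 78 steps computed alike, has a median of -5.6 kcal/mol for that change, with eight of ten from -7.5 kcal/mol to -4.2 kcal/mol: this step lies inside that span. Take the barrier at B3LYP/def2-SVP of a next step computed alike and add the median of its class; the barrier at B3LYP-D3(BJ)/def2-SVP should lie within 1.9 kcal/mol of that: of the steps counted, eight of ten or more bear that out. This step's own barriers, 35.1 kcal/mol at B3LYP/def2-SVP and 28.0 kcal/mol at B3LYP-D3(BJ)/def2-SVP, differ by 7.1 kcal/mol; with the median added the sum reads 29.5 kcal/mol and misses by 1.5 kcal/mol: within the allowance. This step is itself among the 78 steps counted.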